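The part that moves in this set is a single bond joining a pyrazole to a second aromatic ring system, and the question for all of them is how that joint turns. The step, each time, is a biaryl-type turn through the plane. Each pyrazole also carries a side chain that reaches away from the joint, and I have kept the atom labels on the drawings for you to follow. Energies and geometries were produced by a neural network potential named OrbMol v2.

Start with `[H]/N=C(/N)NC(=O)c1c[n:3][n:6](-[c:7]2[c:2]3cccnc3cc[cH:5]2)[c:8]1[CH:4](C)C`, molecule A. Its pyrazole is held through ring nitrogen N6 to C7 of a quinoline, and an acyl guanidine hangs from the pyrazole carbon beside C8. Around N6-C7 of molecule A, N3 is bare, C8 bears a branched alkyl carbon, C5 bears a hydrogen and C2 belongs to a fused ring. That branched carbon is the centre of an isopropyl group. Going through the plane brings C8 of molecule A past C5 and N3 past C2. The twist of one ring against the other of molecule A goes from about 90° at the start to 7° at the transition state and to about 85° at the end.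

Next is `Cc1cc(Cl)cc2c1[NH:14][C@@H]([c:16]1c[nH][n:10][c:9]1-[c:13]1[cH:11]ccc3cccc[c:15]31)NC2=O`, molecule B. Here the link runs from carbon to carbon: C9 of the pyrazole holds C13 of a naphthalene, and the pyrazole keeps a hydrogen on its other ring nitrogen. Next to the axis of molecule B, C16 bears a branched alkyl carbon, N10 is bare, C15 belongs to a fused ring and C11 bears a hydrogen. The branched carbon on C16 lies in a six-membered lactam ring, between N14 and a second ring nitrogen, and that ring is fused to a benzene ring bearing chlorine and a methyl group. In the flat form of molecule B C16 lines up with C11, and N10 with C15. The angle between the two ring planes of molecule B moves from about 85° through 0° at the saddle to about 85°.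

Last comes `[H]/N=C(/N)NC(=O)c1c[n:22][n:23](-[c:21]2[c:17]([O:24]C)ccc3[nH]c(=O)cc[c:19]32)[c:18]1[CH:20]1CC1`, molecule C. It returns to the nitrogen link, with the pyrazole on C21 of a quinolinone, and the acyl guanidine appears again on the pyrazole. Around N23-C21 of molecule C, C19 belongs to a fused ring, C17 bears a methoxy group, C18 bears a branched alkyl carbon and N22 is bare. The branched carbon here belongs to a cyclopropyl ring. At the transition state C18 of molecule C faces C17 and N22 faces C19. The twist of one ring against the other of molecule C goes from about 65° at the start to 9° at the saddle point and to about 80° at the end.

The potential mimics ωB97M-V with def2-TZVPD. How do the barriers rank across the set? The scale is gas-phase electronic energy, from the first minimum. The count gives a climb of 16.8 kcal/mol to the saddle point for molecule A and a 7.1 kcal/mol barrier for molecule B. Alongside them stands a barrier of 25.9 kcal/mol for molecule C. One starting conformer of each molecule was followed. The end minus the start of molecule A comes to 0.0 kcal/mol, and the two count as level. The end of molecule B lies 2.0 kcal/mol above the start. The end minus the start of molecule C comes to 0.7 kcal/mol, and the two count as level. Each molecule has one computed transition state here, and others may exist. One atom pair from each molecule is worth marking on your sketch. At the saddle point, where C8 of molecule A meets C5, H4···H5 is down to 1.67 Å. On the edge where C16 of molecule B faces C11, the closest contact at the transition state is N14···H11 at 2.29 Å. Where C18 of molecule C passes C17, H20···O24 closes to 2.34 Å at the transition state. The barriers rise in the order molecule B, molecule A, molecule C. Keep the side chains in view when you read that order: the acyl guanidine, the lactam with its chlorine and methyl group, and the quinolinone all travel along. These molecules differ in more than the groups beside the axis.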